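Start with what the forecaster could see, and what it could not: it had the structures, the bonds that change, the level and the medium, and not one number from the calculation. You get the same view, so look at the step as drawn: `[cH:4]1[cH:1][n:8][n:9][cH:7][n:5]1.CC(=O)N(C)[C:6](C)=[CH2:10]>>CC(=O)N(C)[C@@:6]1(C)[C@H:7]2[N:9]=[N:8][C@H:1]([CH:4]=[N:5]2)[CH2:10]1`.

As drawn, from left to right, this step is a Diels-Alder reaction of an azine with an alkene.

Partner A is `[cH:4]1[cH:1][n:8][n:9][cH:7][n:5]1`, which bears C1, C4, N5, C7, N8 and N9, and partner B is `[CH2:10]=[C:6](C)N(C)C(C)=O`, which bears C6 and C10.

Read the drawing before anything else. Partner A is a six-membered ring with three nitrogens, and C1 and C7 sit opposite each other in it. Partner B has a methylene end, C10, and an inner carbon, C6, which carries a methyl group and the nitrogen of the acetyl-bearing amide. Two bonds form, C1-C10 and C7-C6. In the product, C10-C6 drops to a single bond, while N8-N9 and C4-N5 each rise to a double bond.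

What would you conclude from that alone? The forecaster reasoned that the amide nitrogen on C6 would push electron density toward C10. It expected C10 to approach C1 first. It also expected C1-C10 to be the shorter new bond at the transition state. The forecaster judged C6 the weaker nucleophile, and it expected C7-C6 to stay considerably longer. The forecaster pictured the ring largely intact and the alkene only partly pyramidalized, and it concluded that the transition state would be early. For the barrier, the forecaster reasoned that the acetyl group would drain the nitrogen lone pair and leave a moderate electronic match. It expected a bimolecular union to pay an entropy cost as well. The forecaster judged that these two costs would set the free-energy barrier.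

Now to the calculation. The saddle point is a genuine one, with a single imaginary frequency of 517i cm-1. How long are the new bonds there? The optimised structure has C1-C10 at 1.95 Å at the transition state. The forecast of 2.12 Å for C1-C10 was 0.17 Å too long.

The second new bond comes in with C7-C6 at 2.35 Å. The forecast of 2.75 Å for C7-C6 was 0.40 Å too long.

For scale, the product end has C1-C10 at 1.56 Å at the product end of the path and C7-C6 at 1.59 Å.

How far have these bonds come? One convention is needed here: bond orders are Wiberg bond orders in the IAO basis and charges are IAO charges, at B3LYP-D3(BJ)/def2-SVP. The calculation shows a bond order of 0.53 for C1-C10 at the transition state and a bond order of 0.28 for C7-C6. C1-C10 has covered 55% of the way to its product bond order, and C7-C6 has covered 31% of the way to its product bond order. On average the two forming bonds stand at 43% of their change in bond order. The blind forecast that the transition state would be early does not hold: this is a central transition state.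

Which way does charge move between the partners? Partner A has taken up 0.17 e of charge at the transition state, and partner B has given up 0.17 e of charge at the transition state. And the frontier orbitals? The gap from the HOMO of partner A to the LUMO of partner B at B3LYP-D3(BJ)/def2-SVP, 6.5 eV, is larger than the gap from the HOMO of partner B to the LUMO of partner A at B3LYP-D3(BJ)/def2-SVP, 3.9 eV.

That leaves the energies, and they need a convention of their own: energies are given in free energy (harmonic, 1 atm) at B3LYP-D3(BJ)/def2-TZVP//B3LYP-D3(BJ)/def2-SVP in the gas phase, unless something else is named, and a barrier is counted from the separated molecules. The closed product comes with a reaction energy in free energy (harmonic, 1 atm) between the separate, relaxed molecules of the two sides at B3LYP-D3(BJ)/def2-TZVP//B3LYP-D3(BJ)/def2-SVP in the gas phase that comes to 15.3 kcal/mol.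

What does the climb cost each partner? The 24.9 kcal/mol of electronic energy to distort partner A, the 16.3 kcal/mol of electronic energy to distort partner B and the electronic interaction energy of -23.8 kcal/mol between them add up to the barrier of 17.4 kcal/mol in electronic energy above the separated molecules at B3LYP-D3(BJ)/def2-SVP in the gas phase.

For the step as a whole, you arrive at a 39.6 kcal/mol barrier in free energy (harmonic, 1 atm) above the separated molecules at B3LYP-D3(BJ)/def2-TZVP//B3LYP-D3(BJ)/def2-SVP in the gas phase. The blind forecast of 26.0 kcal/mol for the barrier in free energy (harmonic, 1 atm) above the separated molecules at B3LYP-D3(BJ)/def2-TZVP//B3LYP-D3(BJ)/def2-SVP in the gas phase was 13.6 kcal/mol too low. B3LYP-D3(BJ)/def2-TZVP puts this step's reaction energy too high: on the same geometries ωB97M-V/def2-TZVP gives +4.7 kcal/mol in free energy.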